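For the step drawn here, how far apart do two kinds of calculation put the barrier, and what do I allow for on a next step of its class?

Start with the groups at the reacting atoms in the drawing, `CC/[CH:4]=[NH+:2]\[CH-:6]C.C[CH2:3]C>>CC[CH2:4][NH:2][CH:6](C)[CH:3](C)C`: an ethyl group on C4, a methyl group on C6 and two methyl groups on C3. A class here gathers steps in which the same bonds change; in this step a carbon-carbon bond forms, a carbon-hydrogen bond forms, a carbon-hydrogen bond breaks and a carbon-nitrogen double bond becomes a single bond; its fellow members are steps that start from two molecules, from a public data set, recomputed here. Membership goes by the changing bonds and by which of them share an atom, not by what else the molecules bear; the largest member has 10 non-hydrogen atoms.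

One molecule, `C[CH-:6]/[NH+:2]=[CH:4]\CC`, has the chain C4, N2, C6 at its core: C4 carries one hydrogen and is double-bonded to N2, N2 carries one hydrogen and the positive charge, and C6 carries one hydrogen and the negative charge. The other molecule, `C[CH2:3]C`, is propane, with H3 on its central carbon C3. The C3-H3 bond breaks and the C4-H3 bond forms, so H3 passes from propane to the carbon at one end of the chain. At the other end, the C6-C3 bond forms at the carbon drawn with the negative charge. C4-N2 drops to a single bond. At the saddle point the reacting atoms C3, H3, C4, N2 and C6 form a ring of five atoms. The product, `CC[CH2:4][NH:2][CH:6](C)[CH:3](C)C`, is a neutral secondary amine: N2 bears a propyl group through C4, and C6 now bears an isopropyl group through C3.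

On geometries from B3LYP-D3(BJ)/def2-SVP throughout: electronic energies in the gas phase, with barriers from the separated molecules. The barrier of this step: 36.2 kcal/mol at M06-2X/def2-TZVP; 34.7 kcal/mol at ωB97M-V/def2-TZVP; the move, -1.5 kcal/mol. The 78 steps of its class computed alike show -1.2 kcal/mol in the median for that change, eight of ten between -1.8 kcal/mol and -0.5 kcal/mol: this step lies inside that span. Take the barrier at M06-2X/def2-TZVP of a next step computed alike and add the median of its class; the barrier at ωB97M-V/def2-TZVP should lie within 0.7 kcal/mol of that: the sum lay that near in eight of ten or more of the steps counted. Two distances for this step: 1.5 kcal/mol between its barriers at M06-2X/def2-TZVP and at ωB97M-V/def2-TZVP as they stand, 0.3 kcal/mol once the median is added (35.0 kcal/mol): the latter is within the allowance. This step is itself among the 78 steps counted.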